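`CC[N+:8](C)([O-:2])[CH3:9]`

The question is what barrier two kinds of calculation on one set of geometries give for the step below, whether this step stands with its class, and what to allow for on a next step of that class.

Nitrogen N8 carries an ethyl group, a methyl group, the methyl carbon C9 and the oxygen O2 in the reaction as drawn, `CC[N+:8](C)([O-:2])[CH3:9]>>CC[N:8](C)[O:2][CH3:9]`. This step is classed by the bonds that change in it: a carbon-oxygen bond forms and a carbon-nitrogen bond breaks; the other members are steps that start from one molecule, taken from a public data set and computed anew, that share this pattern. For the class it counts which bonds change and which of them share an atom, nothing else in the molecule; no member has more than 10 non-hydrogen atoms.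

The reactant is a tertiary amine oxide, one molecule with its two formal charges on neighbouring atoms: plus on N8, minus on O2. O2 is bonded to N8 alone and bears no carbon. C9 has three hydrogens, and its one bond to a heavy atom is C9-N8. N8 has four bonds to heavy atoms as drawn. The two reacting heteroatoms, N8 and O2, are directly bonded to each other, and C9 is the one reacting carbon. C9-N8 breaks and C9-O2 forms, and the two changing bonds share C9. The product is an uncharged methoxyamine: what is new in it is the C9-O2 bond, which gives O2 two bonds, to N8 and C9, and leaves N8 with three bonds and both atoms free of formal charge.

Barriers from the minimum at the reactant end of the path, in electronic energy, in the gas phase, on geometries optimised at B3LYP-D3(BJ)/def2-SVP. The barrier of this step: 63.1 kcal/mol at M06-2X/def2-TZVP; 60.2 kcal/mol at ωB97M-V/def2-TZVP; the move, -2.9 kcal/mol. Its class, 145 steps computed alike, has a median of -2.1 kcal/mol for that change, with eight of ten from -3.2 kcal/mol to +0.1 kcal/mol: this step lies inside that span. The class's median move, -2.1 kcal/mol, is smaller than the allowance: on a next step of this class computed alike it is the allowance that counts: 2.2 kcal/mol around the barrier at M06-2X/def2-TZVP with the median added, as in eight of ten or more of these steps. If nothing is added, this step's barrier at M06-2X/def2-TZVP is 2.9 kcal/mol off the one at ωB97M-V/def2-TZVP; once the median is added the distance is 0.8 kcal/mol (the sum: 61.0 kcal/mol): within the allowance. The 145 steps counted include this step.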